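What happens to this open chain in the step drawn here, and what does it cost?

Start from the drawing: `CO[C:4](=[CH2:8])[N-:3][N+:2]#[C:1]CC(C)C>>CO[C:4]1=[N:3][N:2]=[C:1](CC(C)C)[CH2:8]1`. C1 is the carbon at the end of the triple bond to N2, and it carries an isobutyl group. N2 bears the formal positive charge and its neighbour N3 the formal negative charge. N3 is joined to C4, which carries a methoxy group and a double bond to C8, a methylene end.

The step drawn here, read from left to right, is a 1,5-electrocyclisation of an N-vinyl nitrile imine.

One new bond is drawn: C1-C8 forms. The product is a five-membered ring. Around the new bond, the drawn bonds rearrange. N3-C4 rises to a double bond, C4-C8 drops to a single bond, and C1-N2 drops to a double bond.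

So what is there to ask? How close must the two ends come at the saddle point? How much of the new bond exists there, and what have the neighbouring bonds done by then? Does charge move at the two ends?

Take the distance. The optimised saddle point has a C1-C8 distance of 2.48 Å at the transition state, against a C1-C8 distance of 1.51 Å at the product end of the path.

Now the bonds. The bond orders are of Wiberg's kind, in the IAO basis and the charges are IAO charges, at B3LYP-D3(BJ)/def2-SVP. The new bond shows a bond order of 0.29 for C1-C8 at the transition state, and C1-C8 has covered 23% of the way to its product bond order. Among its neighbours, the calculation has a bond order of 1.26 for N3-C4 and a bond order of 1.48 for C4-C8. The remaining two stand at a bond order of 2.08 for C1-N2 and a bond order of 1.32 for N3-N2.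

What about charge at the two ends? C1 holds 0.01 e on C1 at the reactant end of the path and 0.07 e on C1 at the transition state. C8 carries -0.45 e on C8 at the reactant end of the path and -0.44 e on C8 at the transition state.

Where on the path does this structure lie? The saddle point is early. Is there any intermediate stop along the way? The path has a single stage.

That leaves the cost. Here the level is ωB97M-V/def2-TZVP//B3LYP-D3(BJ)/def2-SVP in the gas phase, energies are told in free energy (harmonic, 1 atm) and a barrier is measured from the minimum at the reactant end of the path, save where something else is named. The climb to the saddle point is a barrier that comes to 12.8 kcal/mol above the minimum at the reactant end of the path, in free energy (harmonic, 1 atm) at ωB97M-V/def2-TZVP//B3LYP-D3(BJ)/def2-SVP in the gas phase.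

Does a polar continuum move that barrier? Going from the gas phase to the SMD (solvation model based on density) continuum model of acetonitrile at B3LYP-D3(BJ)/def2-SVP, in electronic energy, moves the barrier, counted from the reactant at its lowest located minimum, by 0.7 kcal/mol: the two values count as about the same.

And where does the step end? The ring closes with a -50.8 kcal/mol reaction energy between the minima at the two ends of the path, in free energy (harmonic, 1 atm) at ωB97M-V/def2-TZVP//B3LYP-D3(BJ)/def2-SVP in the gas phase.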